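The bonds to be made and broken are those between the labelled atoms of this reaction: `CCC[C:5]#[N+:7][S-:1].c1csc([CH:8]=[CH2:4])n1>>CCC[C:5]1=[N:7][S:1][C@@H:8](c2nccs2)[CH2:4]1`. As drawn, from left to right, this step is a 1,3-dipolar cycloaddition of a nitrile sulfide to an alkene. One partner, `CCC[C:5]#[N+:7][S-:1]`, has three reacting atoms in a row: C5 carries a propyl group and is triply bonded to N7, and N7 is bonded to the terminal sulfur S1. As drawn, N7 bears a formal positive charge and S1 a formal negative charge. The other partner, `[CH2:4]=[CH:8]c1nccs1`, is an alkene with two different ends. C4 is a methylene end with two hydrogens and no other substituent. C8 bears one hydrogen and the thiazole ring, attached through the ring carbon that stands between the ring sulfur and the ring nitrogen. Two new bonds are needed: C5-C4 forms between the nitrile carbon and the methylene end, and S1-C8 forms between the terminal sulfur and the substituted alkene carbon. No bond in the drawn structures breaks outright; the other two changes are changes of order. C4-C8 drops to a single bond, and C5-N7 goes from a triple bond to a double bond. The product, `CCC[C:5]1=[N:7][S:1][C@@H:8](c2nccs2)[CH2:4]1`, holds a new five-membered ring made of C5, N7, S1, C8 and C4, and it carries no formal charges. In it C5 bears the propyl group and a double bond to N7, C4 is a ring methylene, and C8 is a stereocentre carrying one hydrogen and the thiazole ring. Barriers from the complex of the two partners, in electronic energy, in the gas phase, on geometries optimised at B3LYP-D3(BJ)/def2-SVP. The two molecules first bind to a complex that lies 3.7 kcal/mol below them at M06-2X/def2-TZVP; from the separated molecules the saddle point stands at 9.1 kcal/mol: the barriers here count from the complex, where the climb starts. At M06-2X/def2-TZVP this step's barrier is 12.8 kcal/mol, at ωB97M-V/def2-TZVP 12.1 kcal/mol: a move by -0.7 kcal/mol. The 667 steps of its class computed alike show -0.9 kcal/mol in the median for that change, eight of ten between -1.5 kcal/mol and -0.3 kcal/mol: this step lies inside that span. The barrier at M06-2X/def2-TZVP with the class's median added came within 0.6 kcal/mol of the barrier at ωB97M-V/def2-TZVP in eight of ten or more of these steps: allow for as much on a next step of the class. For this step too the sum came within the allowance: 11.9 kcal/mol, 0.2 kcal/mol from its barrier at ωB97M-V/def2-TZVP; with nothing added the two barriers lie 0.7 kcal/mol apart; this step is itself among the 667 steps counted.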